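Which bonds have to be made and broken in `c1cncc([C:5]2=[CH:4][C@H:1]3CC[C@@H:3]2[C:9]3=[O:2])c1>>[O+:2]#[C-:9].c1cncc([C:5]2=[CH:3]CC[CH:1]=[CH:4]2)c1`, and how high is the barrier of this step?

As drawn, from left to right, this step is a cheletropic loss of carbon monoxide from a cyclic ketone to a diene.

The bonds C1-C9 and C3-C9 break. No bond forms between atoms that are unbonded in the reactant: everything that is made here is a change of order between atoms already joined. C1-C4 rises to a double bond, C5-C3 rises to a double bond, and C4-C5 drops to a single bond. C9-O2 is a double bond in the ketone and the triple bond of carbon monoxide in the product.

The reactant is a bridged bicyclic ketone with C1 and C3 as its bridgeheads, each bearing one hydrogen. Three bridges link these two atoms: the carbonyl carbon C9 alone, a chain of two methylene groups, and the pair C4 and C5, joined by the double bond of the reactant. C9 bears O2 and has no other substituent. C4 bears one hydrogen. C5 bears a pyridine ring, attached through a ring carbon that is separated from the ring nitrogen by one further carbon. This ring stands next to C3 and two bonds away from C1, so the two bonds to C9 differ as drawn: C3 has the substituted alkene carbon as its neighbour, and C1 has the unsubstituted one. The two methylene groups and the pyridine ring keep all their bonds.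

The product pair is carbon monoxide, made of C9 and O2, and a six-membered ring with two double bonds joined through C4-C5, in which C1 and C3 are now alkene carbons that each keep one hydrogen.

The geometries come from B3LYP-D3(BJ)/def2-SVP; the barriers, electronic energies in the gas phase, count from the reactant at its lowest located minimum.

From B3LYP/def2-SVP to B3LYP-D3(BJ)/def2-SVP this step's barrier goes from 35.4 kcal/mol to 34.8 kcal/mol: by -0.6 kcal/mol.

In its class, 378 steps computed alike, the same change comes to -1.1 kcal/mol in the median and to between -1.8 kcal/mol and -0.6 kcal/mol in eight of ten: this step lies at the upper edge of that span.

The barrier at B3LYP/def2-SVP with the class's median added came within 0.7 kcal/mol of the barrier at B3LYP-D3(BJ)/def2-SVP in eight of ten or more of these steps: allow for as much on a next step of the class.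

On this step itself 35.4 kcal/mol with the median added gives 34.3 kcal/mol, 0.5 kcal/mol from the 34.8 kcal/mol at B3LYP-D3(BJ)/def2-SVP: within that allowance.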